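Exam question: follow the step `CC[N+:7](=[CH2:2])[O-:8].N#C/[CH:6]=[CH:9]/C#N>>CC[N:7]1[CH2:2][C@@H:6](C#N)[C@H:9](C#N)[O:8]1` along its path from the reactant end to the product end, and state where the transition state lies and how high its barrier is.

Answer: start with the two partners as drawn. In `CC[N+:7](=[CH2:2])[O-:8]`, C2 is a methylene end, doubly bonded to N7. N7 carries the formal positive charge and an ethyl group, and it is also bonded to O8, which carries the formal negative charge. The reacting chain of this partner runs C2, N7, O8, with carbon at one terminus and oxygen at the other. In `N#C/[CH:6]=[CH:9]/C#N`, C6 and C9 are joined by a double bond, and each of these two carbons bears one hydrogen and one cyano group.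

The product is `CC[N:7]1[CH2:2][C@@H:6](C#N)[C@H:9](C#N)[O:8]1`. It contains a saturated ring of five atoms, with one nitrogen and one oxygen bonded to each other. Reading the labels around that ring gives the sequence N7, C2, C6, C9, O8, and back to N7. The ethyl group is still on N7, and the cyano groups are still on C6 and C9. Two bonds form, C2-C6 and O8-C9. C2-N7 drops to a single bond. C6-C9 drops to a single bond.

The step drawn here, read from left to right, is a 1,3-dipolar cycloaddition of a nitrone to an alkene.

The drawings leave the energies and the bond orders open. The level is B3LYP-D3(BJ)/def2-SVP in the gas phase, the energies are given in electronic energy and a barrier is counted from the complex of the two partners, unless something else is named. By bond order is meant the Wiberg bond order in the IAO basis, by charge the IAO charge.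

The pair C2 and C6 and the pair O8 and C9 are the atoms to look at on the climb: at 50% of the stretch of the path in which the bonds change, the electronic energy at B3LYP-D3(BJ)/def2-SVP in the gas phase is 11.1 kcal/mol above the complex of the two partners, with C2-C6 at 2.15 Å (bond order 0.41), O8-C9 at 2.02 Å (0.38).

Where does the transition state lie? The transition state comes at 51% of the stretch of the path in which the bonds change.

How far have the bond changes come there? Judged by how far the bond changes have come at the transition state, 41% on average (under 40% early, over 60% late), the transition state is central; the per cent of the stretch says where it lies on the way, which is another measure.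

How high is the barrier? The calculation finds a barrier that comes to 11.1 kcal/mol above the complex of the two partners, in electronic energy at B3LYP-D3(BJ)/def2-SVP in the gas phase. Beside it stands a barrier that comes to 13.1 kcal/mol above the complex of the two partners, in electronic energy at ωB97M-V/def2-TZVP//B3LYP-D3(BJ)/def2-SVP in the gas phase.

The path runs in one stage.

Then C2-C6 and O8-C9 are the bonds to look at again: at 98% of the stretch of the path in which the bonds change, the electronic energy at B3LYP-D3(BJ)/def2-SVP in the gas phase is 10.8 kcal/mol below the complex of the two partners, with C2-C6 at 1.62 Å (bond order 0.90), O8-C9 at 1.54 Å (0.87).

At 98% of that stretch the path is not yet at its end: the energy there lies 4.8 kcal/mol above the minimum at the product end of the path. The step has a -15.6 kcal/mol reaction energy between the minima at the two ends of the path, in electronic energy at B3LYP-D3(BJ)/def2-SVP in the gas phase.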